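`[H]/N=[C:5](/C)[O:7]C/[CH:4]=[C:3](/C)O`

The ring where the bonds change holds four atoms at the saddle point: C3, C4, O7 and C5, in the step `[H]/N=[C:5](/C)[O:7]C/[CH:4]=[C:3](/C)O>>[H]/N=[C:5](/C)[C@:3](C)(O)[C@@H:4]1C[O:7]1`. I read the left side now. C5 carries a methyl group, a doubly bonded nitrogen and O7. O7 is tied through a methylene carbon to C4. C4 is double bonded to C3, and C3 bears a methyl group and a hydroxyl group. Now the right side. C5-C3 is a new bond. C4-O7 is a new bond too. C5-O7 breaks. C3-C4 drops to a single bond. The methylene carbon, C4 and O7 now make a three-membered ring.

That settles the bonds. I turn to the energies. The saddle point and the minima on both sides were optimised at B3LYP-D3(BJ)/def2-SVP. Every other level is a single point on those geometries. So I have three questions. How high is the barrier at the geometry's own level? What do the other levels give? How far does each one stand from the geometry's own level?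

I fix the convention: unless something else is named, an energy here is an electronic energy at B3LYP-D3(BJ)/def2-SVP in the gas phase, and a barrier is counted from the minimum at the reactant end of the path. The calculation starts me off with a barrier in electronic energy above the minimum at the reactant end of the path at B3LYP-D3(BJ)/def2-SVP in the gas phase that comes to 82.0 kcal/mol. Next I take the dispersion term away. That level has a barrier in electronic energy above the minimum at the reactant end of the path at B3LYP/def2-SVP//B3LYP-D3(BJ)/def2-SVP in the gas phase that comes to 85.2 kcal/mol. Now I change both functional and basis set. Here I write down a barrier in electronic energy above the minimum at the reactant end of the path at M06-2X/def2-TZVP//B3LYP-D3(BJ)/def2-SVP in the gas phase that comes to 88.2 kcal/mol. One more level remains. It brings a barrier in electronic energy above the minimum at the reactant end of the path at ωB97M-V/def2-TZVP//B3LYP-D3(BJ)/def2-SVP in the gas phase that comes to 84.7 kcal/mol.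

What about the two ends of the path? I keep the same order of levels. I begin with a reaction energy in electronic energy between the minima at the two ends of the path at B3LYP-D3(BJ)/def2-SVP in the gas phase that comes to 22.2 kcal/mol. Then I note a reaction energy in electronic energy between the minima at the two ends of the path at B3LYP/def2-SVP//B3LYP-D3(BJ)/def2-SVP in the gas phase that comes to 24.3 kcal/mol. The third entry is a reaction energy in electronic energy between the minima at the two ends of the path at M06-2X/def2-TZVP//B3LYP-D3(BJ)/def2-SVP in the gas phase that comes to 18.3 kcal/mol. The fourth is a reaction energy in electronic energy between the minima at the two ends of the path at ωB97M-V/def2-TZVP//B3LYP-D3(BJ)/def2-SVP in the gas phase that comes to 18.4 kcal/mol.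

Now the shifts in the barrier. I take the dispersion term on its own. At B3LYP-D3(BJ)/def2-SVP, in electronic energy, the D3(BJ) dispersion term lowers the barrier, counted from the minimum at the reactant end of the path, by 3.2 kcal/mol. Then come the two remaining levels, one at a time. In electronic energy in the gas phase, the change from B3LYP-D3(BJ)/def2-SVP to M06-2X/def2-TZVP//B3LYP-D3(BJ)/def2-SVP raises the barrier, counted from the minimum at the reactant end of the path, by 6.2 kcal/mol. And for the last of them, in electronic energy in the gas phase, the change from B3LYP-D3(BJ)/def2-SVP to ωB97M-V/def2-TZVP//B3LYP-D3(BJ)/def2-SVP raises the barrier, counted from the minimum at the reactant end of the path, by 2.7 kcal/mol.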